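Read as drawn, the two reactants already mark out the atoms at stake. In `COC(=O)[N-:4][N+:7](C)=[CH2:1]` the methylene carbon C1 is double-bonded to N7, and N7 carries a methyl group and a formal positive charge. N7 is also bonded to N4, which holds a formal negative charge and the ester group. C1 and N4 are the two ends of this three-atom chain, and C1 bears only hydrogen beside N7. In `c1coc([C:2]#[CH:8])c1` a triple bond joins C8, which carries the terminal hydrogen, to C2, which carries the furyl ring.

Each end of the chain can bond to either alkyne carbon, and the two pairings give two isomeric products, each a five-membered ring. The substituted carbon at nitrogen path is `COC(=O)[N-:4][N+:7](C)=[CH2:1].c1coc([C:2]#[CH:8])c1>>COC(=O)[N:4]1[N:7](C)[CH2:1][CH:8]=[C:2]1c1ccco1`: C1-C8 forms and N4-C2 forms, which puts the furyl-bearing carbon on N4. The substituted carbon at carbon path is `COC(=O)[N-:4][N+:7](C)=[CH2:1].c1coc([C:2]#[CH:8])c1>>COC(=O)[N:4]1[N:7](C)[CH2:1][C:2](c2ccco2)=[CH:8]1`: C1-C2 forms and N4-C8 forms, which puts the furyl-bearing carbon on C1. On both paths C1-N7 drops to a single bond, and the new ring keeps one carbon-carbon double bond, between C2 and C8.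

From these structures the forecaster reasoned that C1 and C8 would make the natural first and strongest contact. The forecaster reasoned that a lagging C2 would carry partial positive or radical character, and that the furyl ring would stabilise it by conjugation. In the rival pairing the lagging carbon would be C8, which would receive no such help. It mistakenly thought that joining C1 to C8 would also keep the furyl ring away from the ester-bearing nitrogen, when in fact that pairing puts the furyl-bearing carbon on that nitrogen. The forecaster expected that the substituted carbon at nitrogen path would have the lower barrier, and it guessed a definite gap between the two.

Unless something else is named, an energy here is an electronic energy at ωB97M-V/def2-TZVP on geometries from B3LYP-D3(BJ)/def2-SVP in the gas phase and a barrier is counted from the separated molecules. The blind forecast that the substituted carbon at nitrogen path would have the lower barrier does not hold: the barrier in electronic energy above the separated molecules at ωB97M-V/def2-TZVP//B3LYP-D3(BJ)/def2-SVP in the gas phase on the substituted carbon at carbon path, 3.8 kcal/mol, is lower than that on the substituted carbon at nitrogen path, 6.0 kcal/mol. On the size of the gap, the blind forecast of 3.0 kcal/mol for the gap by which the substituted carbon at nitrogen path would lie below the other, both barriers taken in electronic energy above the separated molecules at ωB97M-V/def2-TZVP//B3LYP-D3(BJ)/def2-SVP in the gas phase, came out 5.2 kcal/mol too large.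

The substituted carbon at carbon path is favoured over the substituted carbon at nitrogen path, of the paths computed. In the calculation, the barrier in electronic energy above the separated molecules at ωB97M-V/def2-TZVP//B3LYP-D3(BJ)/def2-SVP in the gas phase of the substituted carbon at nitrogen path lies 2.2 kcal/mol above that of the substituted carbon at carbon path.

The next question concerns the saddle points themselves. Bond orders are Wiberg bond orders in the IAO basis, at B3LYP-D3(BJ)/def2-SVP. Taking the paths in turn, the optimised saddle point shows lengths of 2.19 Å for C1-C8 and 2.52 Å for N4-C2 at the transition state of the substituted carbon at nitrogen path. That structure has a synchronicity of 0.63 at the transition state of the substituted carbon at nitrogen path. At the transition state of the substituted carbon at nitrogen path, C1-C8 is further along than N4-C2, and on average the two forming bonds stand at 23% of their change in bond order at the transition state of the substituted carbon at nitrogen path.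

For the other pairing, the saddle point shows lengths of 2.40 Å for C1-C2 and 2.18 Å for N4-C8 at the transition state of the substituted carbon at carbon path, with a synchronicity of 0.98 at the transition state of the substituted carbon at carbon path. N4-C8 and C1-C2 are about equally far along at the transition state of the substituted carbon at carbon path, and on average the two forming bonds stand at 24% of their change in bond order at the transition state of the substituted carbon at carbon path.

On position along the reaction coordinate, the transition state is early in both paths. Set side by side, the synchronicity at the transition state of the substituted carbon at nitrogen path, 0.63, is smaller than that at the transition state of the substituted carbon at carbon path, 0.98. As for the progress of the forming bonds, the mean share of their change in bond order that the two forming bonds have made at the transition state of the substituted carbon at carbon path, 24%, and that at the transition state of the substituted carbon at nitrogen path, 23%, are about the same.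

At the product end of the two paths, the reaction energy in electronic energy between the separate, relaxed molecules of the two sides at ωB97M-V/def2-TZVP//B3LYP-D3(BJ)/def2-SVP in the gas phase on the substituted carbon at nitrogen path, -66.3 kcal/mol, is higher than that on the substituted carbon at carbon path, -70.3 kcal/mol.

The functional used for the geometries comes at the close of this account. There the calculation has a barrier of -0.2 kcal/mol in electronic energy above the separated molecules at B3LYP-D3(BJ)/def2-SVP in the gas phase on the substituted carbon at nitrogen path. Beside it stands a barrier of -1.2 kcal/mol in electronic energy above the separated molecules at B3LYP-D3(BJ)/def2-SVP in the gas phase on the substituted carbon at carbon path.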